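Good morning, everyone. Let us stand together at the reactant end of the path and begin with the reaction as drawn: `COC(=O)[c:5]1[n:2][n:7][cH:10][n:6][n:3]1.C1CC1[C:9]#[CH:8]>>COC(=O)[C@:5]12[N:2]=[N:7][C@H:10]([N:6]=[N:3]1)[C:9](C1CC1)=[CH:8]2`.

As drawn, from left to right, this step is a Diels-Alder reaction of an azine with an alkyne.

Look at the left-hand molecule. You have a six-membered ring that runs C5, N2, N7, C10, N6, N3 and back to C5, so it holds four nitrogens and two carbons. C5 carries the ester group, and C10 carries a hydrogen. Now look at the partner. C8 and C9 are the two carbons of the triple bond, C8 bears a hydrogen, and C9 bears the cyclopropyl ring.

Next, read the right-hand side with me. Two bonds form, C5-C8 and C10-C9. In the drawing, C5-N2, C5-N3, N6-C10 and N7-C10 each drop to a single bond, N2-N7 and N3-N6 each rise to a double bond, and C8-C9 drops to a double bond. You end up with C5 and C10 as bridgeheads, joined by three bridges: N2 and N7, N3 and N6, C8 and C9. The ester group stays on C5, and the cyclopropyl ring stays on C9.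

Before we walk the path, you need two conventions. The level is B3LYP-D3(BJ)/def2-SVP in the gas phase, the energies are given in electronic energy and a barrier is counted from the complex of the two partners, unless something else is named. Also, by bond order is meant the Wiberg bond order in the IAO basis. The path has a single stage.

Now put your eye on C5 and C8, and then on C10 and C9. In the calculation, the point at 24% of the stretch of the path in which the bonds change has an electronic energy at B3LYP-D3(BJ)/def2-SVP in the gas phase of 14.3 kcal/mol above the complex of the two partners, with 2.31 Å for C5-C8 (bond order 0.17), 2.49 Å for C10-C9 (0.12).

Where does the transition state lie? The transition state lies at 42% of the stretch of the path in which the bonds change.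

How far have the bond changes come there? Judged by how far the bond changes have come at the transition state, 30% on average (under 40% early, over 60% late), the transition state is early; the per cent of the stretch says where it lies on the way, which is another measure.

And how high is that saddle point? The climb comes out as a 17.4 kcal/mol barrier at B3LYP-D3(BJ)/def2-SVP in the gas phase, in electronic energy, above the complex of the two partners. Beside it stands a 19.4 kcal/mol barrier at ωB97M-V/def2-TZVP//B3LYP-D3(BJ)/def2-SVP in the gas phase, in electronic energy, above the complex of the two partners.

Now take the same atoms, C5 with C8 and C10 with C9, on the other side of the top: the point at 75% of the stretch of the path in which the bonds change has an electronic energy at B3LYP-D3(BJ)/def2-SVP in the gas phase of 3.4 kcal/mol below the complex of the two partners, with 1.70 Å for C5-C8 (bond order 0.84), 1.91 Å for C10-C9 (0.69).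

From the point at 75% of that stretch the energy has 33.1 kcal/mol yet to fall to the minimum at the product end of the path. The step has a reaction energy of -36.5 kcal/mol at B3LYP-D3(BJ)/def2-SVP in the gas phase, in electronic energy, between the minima at the two ends of the path.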